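Let's start with the board, where you have the first reaction, `C/[N:8]=[C:4](\C)[C:2](O)=[CH2:13]>>C[N:8]1[CH2:13][C:2](O)=[C:4]1C`, and next to it the second reaction, `[H]/[N:7]=[CH:10]/N[CH:11]=[C:9](C)[CH3:12]>>C[C:9]([CH:11]1N[CH:10]1[NH2:7])=[CH2:12]`.

What goes in on the left of the first reaction? An open chain, and you can walk along it atom by atom. N8 carries a methyl group and is doubly bonded to C4. C4 carries another methyl group and is joined by a single bond to C2. C2 carries a hydroxyl group and is doubly bonded to C13, the methylene end of the chain. The hydrogens sit on the two methyl groups, on the hydroxyl oxygen and on the methylene end, and each of them stays on its atom from left to right.

Now follow the two ends of the chain. C13-N8 forms, and the two ends are joined. C2-C13 drops to a single bond. C2-C4 rises to a double bond. C4-N8 drops to a single bond. On the right you find a ring of four atoms, with nitrogen as its one heteroatom. The ring runs N8, C13, C2, C4 and back to N8. The methyl group stays on N8, the other methyl group stays on C4, and the hydroxyl group stays on C2. The double bond of the product lies inside the ring, between C2 and C4. At the transition state the reacting atoms form a ring of four atoms: N8, C4, C2 and C13.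

The level is ωB97M-V/def2-TZVP on geometries from B3LYP-D3(BJ)/def2-SVP in the gas phase throughout; each barrier is counted from the minimum at the reactant end of the path. Zero-point and thermal terms come from a frequency calculation at B3LYP-D3(BJ)/def2-SVP, at 298.15 K. From electronic energy to free energy, the first reaction's barrier in kcal/mol reads 51.1 (electronic energy), 49.9 (zero-point energy added), 49.6 (enthalpy), 50.8 (free energy, harmonic, 1 atm), 50.3 (free energy, low modes after Grimme, 1 M).

Turn to the second reaction, and walk along its reactant in the same way. N7 carries a hydrogen and is doubly bonded to C10. C10 carries a hydrogen and a single bond to an unlabelled nitrogen. That nitrogen bears a hydrogen of its own and links on to C11. C11 carries a hydrogen and is doubly bonded to C9. C9 bears two methyl groups: one stays unlabelled, and the other is C12, with H12 among its hydrogens.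

Here the list of changes is longer to write out. C11-C10 forms, and a ring of three atons closes: C10, C11 and the unlabelled nitrogen. N7-H12 forms. C12-H12 breaks, and H12 passes from C12 to N7. C11-C9 drops to a single bond. C9-C12 rises to a double bond. C10-N7 drops to a single bond. On the right, C10 bears an amino group built from N7 and the former H12. C11 bears a side chain: C9 with its unlabelled methyl group, doubly bonded to C12, which has become a methylene end. At the transition state the reacting atoms form a ring of six atoms: N7, C10, C11, C9, C12 and H12.

From electronic energy to free energy, the second reaction's barrier in kcal/mol reads 51.6 (electronic energy), 48.4 (zero-point energy added), 47.6 (enthalpy), 49.3 (free energy, harmonic, 1 atm), 49.3 (free energy, low modes after Grimme, 1 M). A move of the standard state from 1 atm to 1 M changes neither free-energy barrier: one species goes in and one saddle point comes out in each reaction. The low modes' treatment after Grimme moves the first reaction's barrier by -0.5 and the second's by 0.0 kcal/mol in the last step, apart from the standard state.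

Put the two drawings next to each other and read across. Each reactant is an open chain with a carbon-nitrogen double bond and a carbon-carbon double bond, and each product holds a ring with nitrogen in it. In each reaction the carbon-nitrogen double bond is gone on the right, and a carbon-carbon double bond stands in a new place. The first reaction keeps its double bond inside the ring and carries oxygen in its hydroxyl group. The second reaction has two nitrogens and keeps its double bond in the side chain. N7 ends outside the ring, in the amino group. Looking at the atoms at the changing bonds, one or more of the bonds that form or break in the second reaction end at a hydrogen atom, in the first reaction none does; both start from one molecule and end as one; the two are paired because their electronic barriers lie within 5.0 kcal/mol, their heavy atoms within three, they share no molecule and are not of one class. The two barriers lie within 1.0 kcal/mol of each other at both ends of the series, in electronic energy and in free energy (low modes after Grimme, 1 M). Zero-point energy gives +2.0, the step to enthalpy +0.5, the step to free energy -0.5 and the last step -0.5 kcal/mol to the first reaction's barrier less the second's: in sum +1.5 kcal/mol, from -0.5 kcal/mol in electronic energy to +1.0 kcal/mol in free energy (low modes after Grimme, 1 M); a plus raises the first reaction's barrier against the second's. The largest of the four parts is that of zero-point energy; in 74 of every 100 pairs of this kind (a hydrogen at the changing bonds in one reaction alone; both from one molecule to one) chosen as this one is, computed alike, in which one step leads at all, the same step leads. Zero-point energy shifts the second reaction's barrier by -3.2 and the first reaction's by -1.2 kcal/mol; the lower of the two steps is the second reaction's.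

C12-H12 sits in one of the two methyl groups on C9 in the reactant of the second reaction. Counted off the drawings, the first reaction has nine bonds to hydrogen at its start and the second ten. Above 2,500 cm-1 the first reaction has nine modes in the reactant and nine at the saddle point, the second ten and nine; in both the first count equals the number of bonds to hydrogen atoms; C12-H12, the one bond to hydrogen that breaks in the second reaction, stands beside one such mode that is missing at its saddle point; the first reaction has no bond to hydrogen that breaks and keeps every such mode. Of the two zero-point steps the modes above 2,500 cm-1 give -0.4 in the first reaction and -4.2 kcal/mol in the second, the lower in the second reaction; all other modes together give -0.8 in the first and +1.0 kcal/mol in the second. As in 79 of 100 pairs of this kind, the reaction with a hydrogen among the atoms whose bonds form or break has the lower zero-point step; this share is counted over all pairs of the kind, and asks only which zero-point step is the lower. In the second reaction one stretch of a bond to hydrogen, a mode above 2,500 cm-1, is there in the reactant and not at the saddle point: that of the bond that breaks; its zero-point energy comes off the barrier; the modes above 2,500 cm-1 put 3.8 kcal/mol between the two zero-point steps, and all other modes together close 1.8 kcal/mol of that gap again.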